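Look at the step as drawn: `[c:9]1c(ccc(O[C@H]2[C@@H]([C@@H](O)[C@H](O)[C@H](O2)CO)O)c1CC=C(C)C)OC[CH:6]=[CH2:7]>>O1[C@@H]([C@H]([C@H](O)[C@H]([C@@H]1Oc1c(CC=C(C)C)[c:9]2c(OC[C@H:6]2[CH2:7])cc1)O)O)CO`. What sits around the reacting atoms? C9 is a carbon of the benzene ring; it bears no hydrogen and carries the unpaired electron. One of its ring neighbours holds the allyloxy group, and the other holds a side chain ending in a dimethyl-substituted double bond. On the ring carbon next to that side chain, an oxygen links a sugar ring. Now the allyl group: C6 is its inner alkene carbon, bonded to the methylene on the ether oxygen, and C7 is its terminal methylene carbon. The change drawn is a closure of a five-membered ring by an aryl radical on an allyl group.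

Which bonds have to change? C6-C9 forms, and as drawn, nothing breaks. C7-C6 drops to a single bond, and in the product the unpaired electron sits on C7, a methylene group outside the new ring.

So you have some questions to ask. How far apart are C6 and C9 at the saddle point? How much has the alkene bond stretched there? How large is the barrier, and where does the step finish?

Take the alkene bond in the reactant, which has C7-C6 of length 1.32 Å at the path's start. The transition state has a C6-C9 length of 2.33 Å in the transition structure, together with C7-C6 at 1.34 Å at the saddle point. Compare the product, with C6-C9 of length 1.52 Å at the product end and a C7-C6 distance of 1.48 Å at the path's end.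

Now you need energies. For these, counting starts at the minimum at the start of the path, in gas-phase electronic energy. A neural network potential named OrbMol v2 yielded both geometries and energies. What is the barrier? This ring closure has a 1.9 kcal/mol barrier. And where does the step finish? For the whole step, the calculation gives a -34.6 kcal/mol reaction energy, between the path's two minima. The path was traced from one initial conformer. The potential stands in for ωB97M-V/def2-TZVPD.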